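`N#CC[C:7]#[N+:9][S-:8].C[CH:4]=[O:1]`

As drawn, a cyanomethyl group stands on C7 of the nitrile sulfide and a methyl group on C4 of acetaldehyde: `N#CC[C:7]#[N+:9][S-:8].C[CH:4]=[O:1]>>C[C@H:4]1[S:8][N:9]=[C:7](CC#N)[O:1]1`. As drawn, from left to right, this step is a 1,3-dipolar cycloaddition of a nitrile sulfide to a carbonyl group. The left side holds two separate molecules. In the nitrile sulfide, C7 is joined to N9 by a triple bond, N9 carries a formal positive charge, and S8, at the end of the chain, carries a formal negative charge. In acetaldehyde, C4 is joined to O1 by a double bond, and C4 also bears a hydrogen. The right side holds one neutral molecule, built around a five-membered ring that contains oxygen, sulfur and nitrogen. Two bonds are new on that side: C7-O1 joins the former nitrile carbon to the carbonyl oxygen, and S8-C4 joins the sulfur to the carbonyl carbon. C7-N9 drops to a double bond, and O1-C4 drops to a single bond. The formal charges on N9 and S8 are gone. C4 now bears four different groups and is drawn with one defined configuration. Throughout this class two molecules become one; both reaction energies are taken between the separate, relaxed molecules of the two sides, the reactant side's energy being taken off the product side's; geometries, harmonic frequencies and energies are all computed at B3LYP-D3(BJ)/def2-SVP in the gas phase; each species counts as an ideal gas at 1 atm, 298.15 K. A correction of +17.8 kcal/mol leads from this step's reaction energy of -39.6 kcal/mol in electronic energy to -21.8 kcal/mol in free energy. +14.8 kcal/mol is the entropy term by itself: two freely moving molecules have become one, which trades translation and rotation for vibration; beside the entropy term stands +3.0 kcal/mol of zero-point energy and thermal enthalpy. Across all classes, over 22,021 computed steps in which two molecules become one (none larger than 28 non-hydrogen atoms), the median correction is +18.1 kcal/mol, four in five from +16.1 kcal/mol to +19.7 kcal/mol; for a step whose class is not counted, that gives: electronic reaction energy plus 18.1 kcal/mol, margin 2.0 kcal/mol. That count is mostly of cycloadditions, though, and a whole class of any kind can lie outside its margin, often at about 15 kcal/mol. Within the class, over 63 counted steps, the correction has its median at +17.1 kcal/mol; +15.7 kcal/mol to +18.1 kcal/mol holds four of five; this step lies inside that range. The finer rule puts the reaction energy in free energy of a further step of the class at its electronic reaction energy plus 17.1 kcal/mol, margin 1.4 kcal/mol (how far that range reaches from its median); what the margin covers is the correction's spread, not the error of a reaction energy. Here the rule by the count of molecules yields -21.5 kcal/mol and the calculation -21.8 kcal/mol: a gap of 0.3 kcal/mol, inside that rule's margin of 2.0 kcal/mol. The class's rule yields -39.6 kcal/mol plus 17.1 kcal/mol, that is -22.5 kcal/mol, and leaves 0.7 kcal/mol to the computed -21.8 kcal/mol: inside the class's margin of 1.4 kcal/mol; on this step the rule by the count of molecules is the closer of the two. This step's electronic reaction energy is better taken from ωB97M-V/def2-TZVP, which on the same geometries gives -47.5 kcal/mol.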